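Reading the groups off the drawing: in `CC[N:5](C)[O:7][CH:8](C)C` N5 carries an ethyl group and a methyl group, O7 stands between N5 and C8, and C8 is the central carbon of an isopropyl group, with two methyl groups and one hydrogen on it. The step leads to `CC[N+:5](C)([O-:7])[CH:8](C)C`, one molecule on each side. The class of this step gathers steps that start from one molecule, drawn from two public data sets and recomputed alike, in each of which, as here, a carbon-nitrogen bond forms and a carbon-oxygen bond breaks. The class takes in which changing bonds share an atom and leaves out all else in a structure; in size the members go up to 10 non-hydrogen atoms. The reactant is an open-chain hydroxylamine ether with no formal charge on any atom. N5 starts with three single bonds, to the ethyl carbon, the methyl carbon and O7, and O7 starts with two. The two changing bonds meet at C8: C8-O7 breaks and C8-N5 forms, which carries the isopropyl group from O7 over to N5. N5 and O7 are directly bonded in the reactant, so the isopropyl group travels between neighbouring atoms. What is new in the product is an amine oxide: N5 bears four bonds, C8-N5 among them, and a formal positive charge, while O7 bears a single bond and a formal negative charge. Geometries from B3LYP-D3(BJ)/def2-SVP; on them electronic energies in the gas phase, barriers from the minimum at the reactant end of the path. Between B3LYP/def2-SVP and B3LYP-D3(BJ)/def2-SVP this step's barrier moves by -1.8 kcal/mol: from 75.0 kcal/mol to 73.2 kcal/mol. For that change the class's median is -0.8 kcal/mol over 120 steps computed alike; eight of ten lie between -1.8 kcal/mol and -0.2 kcal/mol; this step lies at the lower edge of that span. A median move of -0.8 kcal/mol is less than the scatter around it: the allowance counts for more than the median; the barrier at B3LYP-D3(BJ)/def2-SVP of a next step computed alike is estimated by its barrier at B3LYP/def2-SVP with the class's median added, give or take 1.0 kcal/mol: it held in eight of ten or more of these steps. Left as it stands, this step's 75.0 kcal/mol at B3LYP/def2-SVP lies 1.8 kcal/mol from its barrier at B3LYP-D3(BJ)/def2-SVP; with the median added the sum reads 74.2 kcal/mol and misses by 1.0 kcal/mol: within the allowance. This step belongs to the 120 steps counted.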